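Student: Which bonds change in `C[CH:2]=[O:7].N[C:4](N)=[N:1]O>>C[CH:2]1[O:7][C:4](N)(N)[N:1]1O`, and how far does the barrier of this step depend on the kind of calculation?

Tutor: Two bonds have to be made, C2-N1 and O7-C4, while C2-O7 and C4-N1 each drop to a single bond. A class here gathers steps in which the same bonds change; in this step a carbon-nitrogen bond forms, a carbon-oxygen bond forms, a carbon-nitrogen double bond becomes a single bond and a carbon-oxygen double bond becomes a single bond; its fellow members are steps that start from two molecules, from a public data set, recomputed here. For the class it counts which bonds change and which of them share an atom, nothing else in the molecules; no member has more than 9 non-hydrogen atoms.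

Now the two molecules, one at a time. Acetaldehyde, `C[CH:2]=[O:7]`, has a methyl group and a hydrogen on C2, and its one oxygen, O7, is double-bonded to C2 and bears nothing further. The other partner, `N[C:4](N)=[N:1]O`, is a guanidine with a hydroxyl group on N1: C4 carries two amino groups and is double-bonded to N1. At the saddle point, the reacting atoms form a ring of four atoms.

The product, `C[CH:2]1[O:7][C:4](N)(N)[N:1]1O`, has a new four-membered ring made of C2, O7, C4 and N1. Each of the two ring carbons now bears O7 and N1, next to the methyl group and hydrogen on C2 and the two amino groups on C4. N1 now bears two ring carbons and its hydroxyl group.

Electronic energies in the gas phase, barriers from the separated molecules; both levels on geometries from B3LYP-D3(BJ)/def2-SVP. From B3LYP-D3(BJ)/def2-SVP to ωB97M-V/def2-TZVP this step's barrier goes from 26.8 kcal/mol to 27.8 kcal/mol: by +1.0 kcal/mol. The class's own record, 88 steps computed alike: a median move of +1.0 kcal/mol, eight of ten from -0.4 kcal/mol to +2.4 kcal/mol: this step lies inside that span. The class moves by +1.0 kcal/mol in the median, by less than its allowance; on a single step the median may help or not; the barrier at ωB97M-V/def2-TZVP of a next step computed alike is estimated by its barrier at B3LYP-D3(BJ)/def2-SVP with the class's median added, give or take 1.4 kcal/mol: the sum lay that near in eight of ten or more of the steps counted. If nothing is added, this step's barrier at B3LYP-D3(BJ)/def2-SVP is 1.0 kcal/mol off the one at ωB97M-V/def2-TZVP; adding the median gives 27.8 kcal/mol and leaves 0.0 kcal/mol: within the allowance. The 88 steps counted include this step.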